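`CO[C:5]([O:6][CH2:4][C:8](c1ccccc1)=[CH2:1])=[S:2]>>CO[C:5](=[O:6])[S:2][CH2:1][C:8](c1ccccc1)=[CH2:4]`

`CO[C:5]([O:6][CH2:4][C:8](c1ccncc1)=[CH2:1])=[S:2]>>CO[C:5](=[O:6])[S:2][CH2:1][C:8](c1ccncc1)=[CH2:4]`

Taken from left to right as drawn, the one reaction is a [3,3] rearrangement of an O-allylic thiono compound to the S-allylic thiolo compound, drawn as one step and so is the other.

The phenyl member and the 4-pyridyl member share one reacting chain of six atoms, with the same labels on it: S2, C5, O6, C4, C8 and C1. On the left-hand side of each reaction, C5 carries a methoxy group, a double bond to S2 and a single bond to O6. O6 is bonded to the methylene carbon C4, C4 is bonded to C8, and C8 has a double bond to the end methylene carbon C1. On the right-hand side of each, the sulfur is the atom attached to the allyl unit, now through C1, and the oxygen is a carbonyl oxygen on C5. In both reactions S2-C1 forms and O6-C4 breaks. C5-O6 rises to a double bond, and so does C4-C8. S2-C5 drops to a single bond, and so does C8-C1. The one group changed is the ring on C8: phenyl in the phenyl member, 4-pyridyl in the 4-pyridyl member. On both sides of both reactions this ring sits directly on C8, an atom whose bonds change. The ring nitrogen of the 4-pyridyl member stands further off, opposite the ring carbon bonded to C8.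

Which member has the lower, that is the more negative, reaction energy is said only for differences above 1.0 kcal/mol; what is compared throughout is the electronic reaction energy at B3LYP-D3(BJ)/def2-SVP; for both members the reaction energy is taken between the reactant and the product, each at its lowest located minimum, right-hand side less left-hand side; the four numbers rest on the structures optimised in the gas phase.

In the gas phase the phenyl member shows a reaction energy of -15.3 kcal/mol, the 4-pyridyl member one of -17.9 kcal/mol: a difference of 2.6 kcal/mol, and the 4-pyridyl member lies lower.

In a conductor-like polarizable continuum model of acetonitrile the reaction energy of the phenyl member is -15.3 kcal/mol and that of the 4-pyridyl member -16.5 kcal/mol, so that the 4-pyridyl member lies 1.2 kcal/mol lower.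

The difference, the 4-pyridyl member's reaction energy less the phenyl member's, is what a formal exchange would cost or give: the 4-pyridyl member's reaction forwards together with the phenyl member's backwards.

Between the gas phase and the conductor-like model of acetonitrile the shifts in reaction energy are 0.0 kcal/mol for the phenyl member, +1.4 kcal/mol for the 4-pyridyl member; the difference was -2.6 kcal/mol and becomes -1.2 kcal/mol: a change of 1.4 kcal/mol.

Within the class (143 counted pairs from 121 reactions), by size, reaction energies shift by 0.4 kcal/mol in the median and differences change by 0.3 kcal/mol; eight in ten differences change by no more than 0.6 kcal/mol; ranking is possible in the gas phase for 64 pairs: in the conductor-like model of acetonitrile the ranking comes out the same in 52, opposite in none, too close to call in 12; this pair is part of that count.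

On a further pair from this class, no correction is applied: the difference in the gas phase is taken over in the conductor-like model of acetonitrile, and eight times out of ten that misses by 0.6 kcal/mol or less; in 52 of the 64 ranked pairs the lower member stays the same; single reaction energies are shifted more, but less than twice as much: 0.4 kcal/mol against 0.3 kcal/mol in the median; the accuracy of the continuum model is not what these counts test.

For this pair the rule is off by 1.4 kcal/mol, a miss outside the 0.6 kcal/mol that covers eight pairs in ten; the 4-pyridyl member stays the lower member, in the gas phase and in the conductor-like model of acetonitrile.

How often such an estimate holds was counted on some computed cases of the class; for further cases it may hold less often.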